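`OC[C:9]([CH2:4][O:5][CH:7]=[CH2:3])=[CH2:1]`

Six atoms carry every change in this step, and at the saddle point they close into a ring of six in a boat shape: C1, C9, C4, O5, C7 and C3. The reactant `OC[C:9]([CH2:4][O:5][CH:7]=[CH2:3])=[CH2:1]` is an open chain in which O5 links the methylene C4 to the vinyl carbon C7. What has to happen to reach `OC[C:9](=[CH2:4])[CH2:1][CH2:3][CH:7]=[O:5]`? The two methylene ends meet and C3-C1 forms. On the other side of the ring O5-C4 breaks. Around them the double bonds are redrawn. C7-O5 rises to a double bond, and so the aldehyde group appears. C4-C9 rises to a double bond. C3-C7 drops to a single bond, and C9-C1 drops to a single bond. The hydroxymethyl group on C9 keeps its bonds throughout.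

That much can be read from the structures. A height cannot be stated until one knows what it is a height of. At which level were the saddle point and the minima on both sides located, and from where is the barrier counted? In what follows, energies are given in electronic energy at B3LYP-D3(BJ)/def2-SVP in the gas phase, unless something else is named, and a barrier is counted from the reactant at its lowest located minimum.

How high, then, is the saddle point at the geometry's own level? The computed answer is a barrier of 30.5 kcal/mol in electronic energy above the reactant at its lowest located minimum at B3LYP-D3(BJ)/def2-SVP in the gas phase. What does the step return once the aldehyde is made? The two sides are separated by a -20.1 kcal/mol reaction energy in electronic energy between the separate, relaxed molecules of the two sides at B3LYP-D3(BJ)/def2-SVP in the gas phase.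

A sceptic now asks how firmly these numbers are tied to the level that produced them. What does a single point with another basis set say? The next level in line yields a barrier of 28.8 kcal/mol in electronic energy above the reactant at its lowest located minimum at B3LYP-D3(BJ)/6-31G(d)//B3LYP-D3(BJ)/def2-SVP in the gas phase, along with a -20.5 kcal/mol reaction energy in electronic energy between the separate, relaxed molecules of the two sides at B3LYP-D3(BJ)/6-31G(d)//B3LYP-D3(BJ)/def2-SVP in the gas phase. As for the shift, going from B3LYP-D3(BJ)/def2-SVP to B3LYP-D3(BJ)/6-31G(d)//B3LYP-D3(BJ)/def2-SVP, in electronic energy in the gas phase, lowers the barrier, counted from the reactant at its lowest located minimum, by 1.6 kcal/mol.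

And the remaining basis set? Here the calculation finds a barrier of 29.8 kcal/mol in electronic energy above the reactant at its lowest located minimum at B3LYP-D3(BJ)/def2-TZVP//B3LYP-D3(BJ)/def2-SVP in the gas phase, beside a -18.1 kcal/mol reaction energy in electronic energy between the separate, relaxed molecules of the two sides at B3LYP-D3(BJ)/def2-TZVP//B3LYP-D3(BJ)/def2-SVP in the gas phase. Against the geometry's own level, going from B3LYP-D3(BJ)/def2-SVP to B3LYP-D3(BJ)/def2-TZVP//B3LYP-D3(BJ)/def2-SVP, in electronic energy in the gas phase, moves the barrier, counted from the reactant at its lowest located minimum, by 0.7 kcal/mol, which counts as about the same.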